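What the forecaster could see was the drawn reaction, `N[C@H]1C[C@H](C(=O)N[C@H](CCc2ccccc2)C(=O)Nc2cnc3ccccc3c2)[N@+:1]([CH2:8][CH:6]=[CH2:3])([O-:7])C1>>C([C@@H](NC([C@H]1C[C@@H](C[N:1]1[O:7][CH2:3][CH:6]=[CH2:8])N)=O)C(=O)Nc1cc2c(nc1)cccc2)Cc1ccccc1`. What it could not see was any number of the calculation. The reactant is built on a five-membered ring with one ring nitrogen, and an amino group and an amide side chain sit on ring carbons. In the reactant N1 carries a formal positive charge and is bonded to O7, which carries a formal negative charge, and to C8 of the allyl unit C8, C6, C3. In the product N1 is neutral, and the allyl unit is bonded to O7 through C3. C3-O7 forms and C8-N1 breaks, while C3-C6 becomes single and C6-C8 becomes double.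

Read left to right, the step is a [2,3]-sigmatropic shift of an N-allyl amine oxide.

The forecaster reasoned that the loss of charge separation should give a large driving force. It argued that the bond from C8 to the charged nitrogen should be weak and that O7 should be strongly nucleophilic. Those two points should ease the step. The forecaster thought that a contact from the neighbouring amide hydrogen to O7 should favour the reactant over the transition state, and that this should raise the barrier somewhat. The forecaster pictured an early transition state with a partly delocalised three-carbon unit, so C3-O7 should remain long there. The weak bond to the charged nitrogen was expected to loosen readily, so C8-N1 should be clearly stretched at the saddle point.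

Behind both energies and geometries stands a neural network potential named OrbMol v2. Gas-phase electronic energy is meant, measured from the minimum at the start of the path.

This step carries a reaction energy that comes to -3.0 kcal/mol between the two end minima. For the saddle point the calculation returns a barrier of 30.3 kcal/mol; the blind forecast of 19.0 kcal/mol for the barrier lies 11.3 kcal/mol under the calculated value. The path started from one starting conformer.

Now the geometry of that saddle point. The bond orders are Wiberg's, computed with GFN2-xTB. Within the allyl unit the transition state has C6-C8 with a bond order of 1.54 in the transition structure and C3-C6 with a bond order of 1.36. The bond that forms comes to C3-O7 measuring 1.43 Å at the path's end. The saddle point has C3-O7 with a bond order of 0.50 at the transition state. The optimised structure there shows C3-O7 at 1.88 Å at the saddle point. The guess of 2.10 Å for C3-O7 is 0.22 Å longer than the calculated value.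

The bond that breaks begins the comparison in the reactant, with a C8-N1 separation of 1.50 Å at the path's start. The saddle point has C8-N1 with a bond order of 0.31 at the saddle. Its geometry gives C8-N1 measuring 2.03 Å at the saddle point. The guess of 1.95 Å for C8-N1 is 0.08 Å shorter than the calculated value. The potential aims to copy ωB97M-V in def2-TZVPD. To match DFT on similar steps, the energy of the saddle point was lowered by three tenths of a kcal/mol. The drawing leaves out a hydrogen bond from a hydrogen on nitrogen to O7, present at the start and at the transition state.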